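Let us begin with what the forecaster has on the board and what it lacks. It has the two drawn reactants, the two drawn products, the list of bonds that change, and the level and medium of the question. It has no energy, no length and no bond order from any calculation. We put the same drawings up: `C1CC([CH:4]=[CH2:9])C1.C[C:6](=[O:3])[O:1][OH:7]>>C1CC([C@H:4]2[CH2:9][O:7]2)C1.C[C:6]([OH:3])=[O:1]`. To fix names, partner A is `[CH2:9]=[CH:4]C1CCC1`, which bears C4 and C9, and partner B is `C[C:6](=[O:3])[O:1][OH:7]`, which bears O1, O3, H7, C6 and O7.

We read the drawings. C4 and C9 are the two carbons of a vinyl group, and C4 carries a four-membered carbon ring. In partner B, O7 is the outer oxygen of the peroxy group and it bears H7; O1 links O7 to the carbonyl carbon C6, and O3 is the carbonyl oxygen. In the products O7 sits in a three-membered ring with C4 and C9, and the former H7 sits on O3. So C9-O7 and C4-O7 form, H7-O3 forms, and O7-H7 and O7-O1 break.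

Now the forecaster's reasoning, kept short. The forecaster reasoned that one alkyl group on the double bond should help the attack of the peroxide oxygen to a middling degree. It treated the small ring as an ordinary secondary alkyl group, in the forecaster's view. The forecaster judged the peracid to be unactivated, so that the leaving carboxylate would be an average one. From this it expected a barrier in the middle of the range that it assumed for such oxygen transfers. On the proton, the forecaster thought that the cleavage of the peroxide bond would lead the motion and that the hydrogen would only come along afterwards. The bond from H7 to its old oxygen should then be almost unstretched at the saddle point, and the distance to its new oxygen should still be long. The forecaster pictured long carbon-oxygen contacts and a partly broken peroxide bond, and it concluded that the transition state would be early.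

We turn to the calculation, geometry before energy. The proton comes up at once. The optimised saddle point has O7-H7 measuring 1.02 Å at the transition state, beside O7-H7 measuring 0.99 Å at the reactant end of the path. The blind forecast of 1.03 Å for O7-H7 at the transition state is 0.01 Å longer than the calculated value and counts as a hit. On the receiving side we find H7-O3 measuring 1.60 Å, on its way to H7-O3 measuring 1.00 Å at the product end of the path. For this contact, the blind forecast of 1.50 Å for H7-O3 at the transition state is 0.10 Å shorter than the calculated value and counts as a hit.

The heavy atoms come next. The peroxide link appears as O7-O1 measuring 1.84 Å, against O7-O1 measuring 1.43 Å at the reactant end of the path. For the two contacts to carbon, C4-O7 at the transition state, 2.11 Å, is longer than C9-O7, 2.05 Å.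

How far has each bond come? A word on the measures: the bond orders are of Wiberg's kind, in the IAO basis and the charges are IAO charges, at B3LYP-D3(BJ)/def2-SVP. With that in hand, O7-O1 stands at 47% of its change in bond order at the transition state, and O7-H7 stands at 12% of its change in bond order. Among the new bonds, C9-O7 stands at 36% of its change in bond order, C4-O7 stands at 30% of its change in bond order and H7-O3 stands at 17% of its change in bond order. As for the sequence at the proton, along the path O7-O1 changes before O7-H7, and along the path H7-O3 and O7-H7 change together. Charge has moved between the molecules as well: partner A has given up 0.33 e of charge at the transition state. Over all five bonds, the several forming and breaking bonds have made 28% of their change in bond order on average at the transition state. On the place of the saddle point along the way, the blind forecast that the transition state would be early holds: the transition state is early.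

Now we need energies, and a convention for them: energies are given in electronic energy at ωB97M-V/def2-TZVP//B3LYP-D3(BJ)/def2-SVP in the gas phase, unless something else is named, and a barrier is counted from the complex of the two partners. The far end of the path lies at a -57.3 kcal/mol reaction energy in electronic energy between the minima at the two ends of the path at ωB97M-V/def2-TZVP//B3LYP-D3(BJ)/def2-SVP in the gas phase. What does the climb cost? The functionals spread here. At the level of the geometry itself we get a 17.9 kcal/mol barrier in electronic energy above the complex of the two partners at B3LYP-D3(BJ)/def2-SVP in the gas phase. Another functional returns a 30.9 kcal/mol barrier in electronic energy above the complex of the two partners at M06-2X/def2-TZVP//B3LYP-D3(BJ)/def2-SVP in the gas phase. The number that the question asked for is a 26.7 kcal/mol barrier in electronic energy above the complex of the two partners at ωB97M-V/def2-TZVP//B3LYP-D3(BJ)/def2-SVP in the gas phase. The blind forecast of 15.5 kcal/mol for the barrier in electronic energy above the complex of the two partners at ωB97M-V/def2-TZVP//B3LYP-D3(BJ)/def2-SVP in the gas phase lies 11.2 kcal/mol under the calculated value.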